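`CC[C:8]1([C:2]#[CH:9])C[CH2:1]1`

Notes on this one, for later. The reactant has a three-membered ring, and the carbon C8 in that ring carries an ethyl group and an ethynyl group. That makes C8 a quaternary carbon with no hydrogen of its own. C1 is a ring methylene, bonded to C8 and to the third ring carbon, an unlabelled methylene. C2 and C9 are the two alkyne carbons: C2 is attached to C8, and C9 is the terminal carbon and carries H9. As drawn, the step is `CC[C:8]1([C:2]#[CH:9])C[CH2:1]1>>CC[C:8]1=[C:2]=[CH:9][CH2:1]C1`

The steps of its class are taken from two public data sets and computed anew: those in which the same pattern of bonds between the same elements forms, breaks and changes in order.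

So the reactant is an ethynylcyclopropane with its ethyl group on the same ring carbon as the alkyne, and it is one molecule going to one molecule, an isomer. Take the sigma framework to begin with: the C8-C1 bond breaks, and this opens the three-membered ring. The C1-C9 bond forms, which joins the ring methylene to the terminal alkyne carbon. Now the bonds along the former alkyne chain: C8-C2 is drawn single on the left and rises to a double bond. C2-C9 is drawn triple on the left and double on the right. The ethyl group stays on C8 throughout, and H9 stays on C9.

The product is a cyclic allene with a new five-membered ring, made up of C8, C2, C9, C1 and the unlabelled methylene. C2 is now the central allene carbon, doubly bonded on both sides, and it bears no hydrogen. C9 now bears C1 as well as H9.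

Barriers from the minimum at the reactant end of the path, in electronic energy, in the gas phase, on geometries optimised at B3LYP-D3(BJ)/def2-SVP.

Between B3LYP/def2-SVP and B3LYP-D3(BJ)/def2-SVP this step's barrier moves by -1.2 kcal/mol: from 77.1 kcal/mol to 75.9 kcal/mol.

In its class, 32 steps computed alike, the same change comes to -0.9 kcal/mol in the median and to between -1.7 kcal/mol and -0.5 kcal/mol in eight of ten: this step lies inside that span.

For a next step of this class computed alike: add the class's median to the barrier at B3LYP/def2-SVP and allow for 0.8 kcal/mol: in eight of ten or more of these steps the sum lay that near the barrier at B3LYP-D3(BJ)/def2-SVP.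

This step's own sum, 76.2 kcal/mol, misses its barrier at B3LYP-D3(BJ)/def2-SVP by 0.3 kcal/mol: within the allowance; taken as it is, the barrier at B3LYP/def2-SVP misses that at B3LYP-D3(BJ)/def2-SVP by 1.2 kcal/mol; this step is one of the 32 steps counted.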